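The ring of `O=c1cccco1` has six members and a carbonyl group. With the labels of `O=c1o[cH:9][cH:1][cH:6][cH:7]1`, C9 carries the ring oxygen, C7 stands next to the carbonyl carbon, and C1 and C6 lie between them. In `CN(C)C(=O)[CH:5]=[CH2:3]`, C5 carries the dimethylamide group and C3 is the methylene end. The step as drawn is `O=c1o[cH:9][cH:1][cH:6][cH:7]1.CN(C)C(=O)[CH:5]=[CH2:3]>>CN(C)C(=O)[C@H:5]1[C@H:9]2OC(=O)[C@H:7]([CH:6]=[CH:1]2)[CH2:3]1`. As drawn, from left to right, this step is a Diels-Alder reaction of a 2-pyrone with an alkene.

Two bonds form, C7-C3 and C9-C5, so the amide-bearing carbon C5 ends up joined to the oxygen-bearing carbon C9, and the methylene end C3 ends up joined to C7. C3-C5 drops to a single bond, and the drawing places a double bond between C6 and C1. In the bicyclic structure of the product, C7 and C9 are linked by the ring oxygen with the carbonyl carbon, by C6 with C1, and by C3 with C5.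

From the structures one would expect a barrier raised on two counts. The forecaster reasoned that the dimethylamide group would activate the alkene only moderately. It reasoned that the ring would give up delocalization on reaction and that the bridge formed would carry a cost. The forecaster reasoned that the unsubstituted end C3 would bond to C7 before C9-C5 closed between the two more substituted carbons. The forecaster concluded that the transition state would be central and that the path would run in a single stage.

In what comes next, unless something else is named, an energy here is an electronic energy at B3LYP-D3(BJ)/def2-SVP in the gas phase, and a barrier is counted from the complex of the two partners. For the bonds, bond orders are Wiberg bond orders in the IAO basis. Follow the path from the reactant end through C3, C7, C5 and C9. 24% into the stretch of the path in which the bonds change, the electronic energy at B3LYP-D3(BJ)/def2-SVP in the gas phase stands at 17.5 kcal/mol above the complex of the two partners; C7-C3 is 2.40 Å long (bond order 0.16), C9-C5 is 2.54 Å long (0.11).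

Where does the transition state lie? The transition state comes at 48% of the stretch of the path in which the bonds change. In terms of position, the blind forecast that the transition state would be central does not hold: judged by how far the bond changes have come, the transition state is early. Turning to the two new bonds, C7-C3 is half changed at 52% of the stretch of the path in which the bonds change, and C9-C5 is half changed at 59% of that stretch. Concerning the sequence, the blind forecast that C7-C3 would change before C9-C5 along the path has the numbers leaning its way: they put C7-C3 ahead, though not by enough on every measure for a firm call.

How high does the path go? The calculation gives a barrier in electronic energy above the complex of the two partners at ωB97M-V/def2-TZVP//B3LYP-D3(BJ)/def2-SVP in the gas phase that comes to 25.7 kcal/mol. Beside it stands a barrier in electronic energy above the complex of the two partners at B3LYP-D3(BJ)/def2-SVP in the gas phase that comes to 23.1 kcal/mol. The blind forecast of 29.0 kcal/mol for the barrier in electronic energy above the complex of the two partners at B3LYP-D3(BJ)/def2-SVP in the gas phase came out 5.9 kcal/mol too high. As for the course of the path, the blind forecast that the path would run in one stage holds: the path has a single stage.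

Beyond the transition state, C7-C3 and C9-C5 remain the bonds to read. 73% into the stretch of the path in which the bonds change, the electronic energy at B3LYP-D3(BJ)/def2-SVP in the gas phase stands at 12.9 kcal/mol above the complex of the two partners; C7-C3 is 1.85 Å long (bond order 0.77), C9-C5 is 2.03 Å long (0.66). The point at 73% of that stretch is not the path's end: its energy stands 29.6 kcal/mol above the minimum at the product end of the path. The step has a reaction energy of -16.7 kcal/mol in electronic energy between the minima at the two ends of the path at B3LYP-D3(BJ)/def2-SVP in the gas phase.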